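The forecaster could see the drawn structures, the list of bonds that change, and the chair arrangement of the reacting atoms; it could see no energy, no length and no bond order. The reactant `[CH2:12]=[CH:10][CH2:5][O:1][c:8]1[cH:3]c[cH:2][cH:7][c:11]1C#N` is an allyl aryl ether whose ring carbon C11, next to the oxygen-bearing C8, carries the cyano group. The product `[CH2:5]=[CH:10][CH2:12][C@@:11]1(C#N)[CH:7]=[CH:2]C=[CH:3][C:8]1=[O:1]` is a cyclohexadienone in which C11 holds both the cyano group and the allyl chain. As drawn, C11-C12 forms and O1-C5 breaks. The allyl unit is turned end for end, so that C5, once attached to oxygen, becomes the terminal methylene group. Six of the labelled atoms, O1, C8, C11, C12, C10 and C5, make up the ring at the transition state.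

From these structures the forecaster reasoned that the barrier would be set mainly by the cost of disturbing the ring's cyclic conjugation and of the partial reorganisation of bonds. It reasoned that the cyano group should make C11 a somewhat poorer partner for the allyl terminus, and that the change of C11 into a quaternary carbon should add a further cost. The barrier was therefore expected to lie a little above that of the unsubstituted allyl aryl ether. For the geometry, the forecaster pictured a dissociative saddle point, in which O1-C5 would be stretched past a normal single bond and C11-C12 would still be long. It judged that bond breaking and bond making would be about equally advanced, and it expected the ring to have given up only part of its cyclic conjugation. Its guess for the position of the transition state was accordingly central.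

The geometry comes before any energy. At the optimised saddle point, a chair with a single imaginary frequency of 306i cm-1, the carbon-carbon contact appears as a C11-C12 distance of 2.24 Å at the transition state. On this contact, the forecast of 2.25 Å for C11-C12 came out 0.01 Å too long, which counts as a hit. The ether linkage starts from an O1-C5 distance of 1.44 Å at the reactant end of the path, and the saddle point shows an O1-C5 distance of 2.27 Å at the transition state. The forecast of 1.95 Å for O1-C5 came out 0.32 Å too short.

How far each bond has come is a question of bond orders; here the charges are IAO charges and the bond orders are of Wiberg's kind, in the IAO basis, at B3LYP-D3(BJ)/def2-SVP. By this count C11-C12 stands at 38% of its change in bond order at the transition state, while O1-C5 stands at 77% of its change in bond order. Bond breaking is thus ahead of bond making, rather than about equally advanced as the forecaster had guessed. In the calculation the two forming and breaking bonds have made 58% of their change in bond order on average. As to where the saddle point lies on the path, the blind forecast that the transition state would be central holds: this is a central transition state.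

The height of the climb remains. For what follows, energies are given in electronic energy at ωB97X-D/def2-TZVP//B3LYP-D3(BJ)/def2-SVP in the gas phase, unless something else is named, and a barrier is counted from the minimum at the reactant end of the path. The product end of the path is reached with a 15.4 kcal/mol reaction energy in electronic energy between the minima at the two ends of the path at ωB97X-D/def2-TZVP//B3LYP-D3(BJ)/def2-SVP in the gas phase. The calculation finds a 39.5 kcal/mol barrier in electronic energy above the minimum at the reactant end of the path at ωB97X-D/def2-TZVP//B3LYP-D3(BJ)/def2-SVP in the gas phase. Set against this value, the blind forecast of 34.0 kcal/mol for the barrier in electronic energy above the minimum at the reactant end of the path at ωB97X-D/def2-TZVP//B3LYP-D3(BJ)/def2-SVP in the gas phase came out 5.5 kcal/mol too low.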